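Take the structures as drawn: `c12[nH]c(N([C@@H](c3ccccc3)C)[C:7]([O:3][C:2](C)([CH3:9])C)=[O:1])c(c1cc(O)cc2)C#N>>C[C@H](c1ccccc1)N(c1[nH]c2ccc(O)cc2c1C#N)[C:7]([OH:1])=[O:3].[CH2:9]=[C:2](C)C`.

The forecaster pictured one cyclic transition state with O1 pulling H9 off C9 and O3-C2 breaking in it. As drawn, the step is a loss of isobutene from a tert-butyl carbamate. What can be read off the drawing is limited. In the reactant C7 carries O1, O3 and a nitrogen, O3 is joined to the tertiary carbon C2, and H9 sits on the methyl carbon C9. In the products the former H9 sits on O1, and C2 and C9 belong to isobutene. One bond forms, O1-H9, and two break, O3-C2 and C9-H9.

What should the transition state look like from the structures alone? The forecaster reasoned that the tertiary centre C2 would stabilise developing positive charge very well. It expected a tight ion pair with the cation just beginning to give up a proton to O1. O3-C2 should then be greatly stretched. C9-H9 should be only moderately lengthened.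

And what should the barrier be? The forecaster argued that nothing in the gas phase would stabilise the charge separation. It reasoned that the cyano-bearing indole ring would pull the nitrogen lone pair away. It thought that this would make the departing carbamate a better leaving group and take a little off the barrier.

Before any of this can be tested, the source of the numbers has to be known. Behind both geometries and energies stands a neural network potential named OrbMol v2. The potential was trained to match ωB97M-V in def2-TZVPD. Electronic energies were corrected by a small network trained on similar steps at the potential's target DFT level. Energies are gas-phase electronic energy, measured from the minimum at the start of the path.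

What does the overall step cost? The balance between the two sides is a reaction energy of 10.0 kcal/mol, from start to end of the path, with the products together as one complex. How high is the saddle point? The calculation puts the step at a 37.2 kcal/mol barrier. The blind guess of 39.0 kcal/mol for the barrier ended up 1.8 kcal/mol too high. The barrier belongs to one initial conformer.

The bonds can be read only once a measure of bonding is fixed. Bond orders are of Wiberg's kind, from GFN2-xTB. What has happened around C7 and C2 at the saddle point? The computed structure carries a bond order of 1.38 for C7-O1 at the transition state, a bond order of 1.47 for C7-O3 and a bond order of 1.36 for C2-C9.

Where does H9 stand? The new bond shows O1-H9 at 1.46 Å at the saddle and a bond order of 0.24 for O1-H9. The product has an O1-H9 length of 0.98 Å at the product end of the path.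

What remains of the link between O3 and C2? Its bonding comes to a bond order of 0.15 for O3-C2 at the transition state. The geometry sets an O3-C2 distance of 1.47 Å at the reactant end of the path beside an O3-C2 length of 2.29 Å at the saddle point. The forecast of 2.35 Å for O3-C2 ended up 0.06 Å too long.

Then there is C9-H9, with a bond order of 0.57 for C9-H9. The optimised structures put a C9-H9 distance of 1.09 Å at the path's reactant end against a C9-H9 distance of 1.22 Å at the saddle. The forecast of 1.27 Å for C9-H9 was 0.05 Å too long. Zero-point energy is missing from the electronic energies, while a hydrogen moves in this step.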